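`c1ccc(/[CH:8]=[CH:7]\[O:3][CH2:2][C:6]#[CH:5])cc1`

A phenyl ring sits on C8, the outer carbon of the double bond C8-C7, and the ether oxygen O3 sits on C7. O3 is joined to the methylene carbon C2, which carries the triple bond C6-C5 with its terminal hydrogen on C5. The reaction as drawn is `c1ccc(/[CH:8]=[CH:7]\[O:3][CH2:2][C:6]#[CH:5])cc1>>c1ccc([C@@H:8]([CH:5]=[C:6]=[CH2:2])[CH:7]=[O:3])cc1`. As drawn, from left to right, this step is a propargyl Claisen-type [3,3]-sigmatropic rearrangement to an allene. The new bond C8-C5 forms and O3-C2 breaks, and the reacting atoms make a ring of six atoms at the transition state. C7-O3 rises to a double bond, and so does C2-C6. C8-C7 drops to a single bond, and the triple bond C6-C5 drops to a double bond.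

From the structures, one would expect positive or radical character to develop on C8 in the transition state. The phenyl ring should stabilise that character and lower the barrier. The forecaster reasoned that the alkyne partner would raise the barrier, since it should be a weaker nucleophile than an alkene and should form a cumulated allene at some cost in stability. The forecaster concluded that these two effects would pull against each other. For the overall change, the forecaster expected a driving force from the new carbonyl and from an alkyne pi bond becoming a carbon-carbon sigma bond. Lost conjugation of the phenyl ring and the allene should work against that, so the forecaster expected a step that runs downhill overall.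

As to the energies, the level is ωB97M-V/def2-TZVP//B3LYP-D3(BJ)/def2-SVP in the gas phase and the energies are given in electronic energy, unless something else is named; a barrier is counted from the reactant at its lowest located minimum. The calculation arrives at a barrier of 33.2 kcal/mol in electronic energy above the reactant at its lowest located minimum at ωB97M-V/def2-TZVP//B3LYP-D3(BJ)/def2-SVP in the gas phase. The blind forecast of 28.0 kcal/mol for the barrier in electronic energy above the reactant at its lowest located minimum at ωB97M-V/def2-TZVP//B3LYP-D3(BJ)/def2-SVP in the gas phase lies 5.2 kcal/mol under the calculated value.

Thermal corrections enter one at a time. The first of them yields a barrier of 31.2 kcal/mol in electronic energy with zero-point energy above the reactant at its lowest located minimum at ωB97M-V/def2-TZVP//B3LYP-D3(BJ)/def2-SVP in the gas phase. Next comes a barrier of 30.9 kcal/mol in enthalpy above the reactant at its lowest located minimum at ωB97M-V/def2-TZVP//B3LYP-D3(BJ)/def2-SVP in the gas phase. The free energy of activation is the free-energy difference between the transition state and the reactant, the quantity that enters a rate expression. For this step the value is a barrier of 33.5 kcal/mol in free energy (harmonic, 1 atm) above the reactant at its lowest located minimum at ωB97M-V/def2-TZVP//B3LYP-D3(BJ)/def2-SVP in the gas phase. With the low modes handled separately, the figure becomes a barrier of 32.4 kcal/mol in free energy (low modes after Grimme, 1 atm) above the reactant at its lowest located minimum at ωB97M-V/def2-TZVP//B3LYP-D3(BJ)/def2-SVP in the gas phase. A change of standard state brings a barrier of 33.5 kcal/mol in free energy (harmonic, 1 M) above the reactant at its lowest located minimum at ωB97M-V/def2-TZVP//B3LYP-D3(BJ)/def2-SVP in the gas phase, and for the other treatment a barrier of 32.4 kcal/mol in free energy (low modes after Grimme, 1 M) above the reactant at its lowest located minimum at ωB97M-V/def2-TZVP//B3LYP-D3(BJ)/def2-SVP in the gas phase.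

The geometries can stay fixed while the method changes. With the saddle point and the minima on both sides kept as optimised at B3LYP-D3(BJ)/def2-SVP, the barrier in electronic energy above the reactant at its lowest located minimum in the gas phase comes to 27.5 kcal/mol at B3LYP-D3(BJ)/def2-SVP, 33.4 kcal/mol at M06-2X/6-31G(d), 33.7 kcal/mol at ωB97X-D/def2-TZVP and 33.2 kcal/mol at ωB97M-V/def2-TZVP. Set against B3LYP-D3(BJ)/def2-SVP, M06-2X/6-31G(d)//B3LYP-D3(BJ)/def2-SVP raises the barrier, counted from the reactant at its lowest located minimum, by 5.9 kcal/mol, both in electronic energy in the gas phase. Set against B3LYP-D3(BJ)/def2-SVP, ωB97X-D/def2-TZVP//B3LYP-D3(BJ)/def2-SVP raises the barrier, counted from the reactant at its lowest located minimum, by 6.2 kcal/mol, both in electronic energy in the gas phase.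

A continuum solvent is the last variation. Going from the gas phase to a conductor-like polarizable continuum model of acetonitrile at B3LYP-D3(BJ)/def2-SVP, in electronic energy, moves the barrier, counted from the reactant at its lowest located minimum, by 0.5 kcal/mol, which counts as about the same. Going from the gas phase to the SMD (solvation model based on density) continuum model of acetonitrile at B3LYP-D3(BJ)/def2-SVP, in electronic energy, moves the barrier, counted from the reactant at its lowest located minimum, by 0.8 kcal/mol, which counts as about the same. Going from the gas phase to a conductor-like polarizable continuum model of toluene at B3LYP-D3(BJ)/def2-SVP, in electronic energy, moves the barrier, counted from the reactant at its lowest located minimum, by 0.3 kcal/mol, which counts as about the same. Going from the gas phase to the SMD (solvation model based on density) continuum model of toluene at B3LYP-D3(BJ)/def2-SVP, in electronic energy, moves the barrier, counted from the reactant at its lowest located minimum, by 0.3 kcal/mol, which counts as about the same.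

The step ends at the aldehyde `C=C=C[C@@H](C=O)c1ccccc1`, with a reaction energy in electronic energy between the minima at the two ends of the path at ωB97M-V/def2-TZVP//B3LYP-D3(BJ)/def2-SVP in the gas phase that comes to -19.2 kcal/mol. The geometry's own method reports a reaction energy in electronic energy between the minima at the two ends of the path at B3LYP-D3(BJ)/def2-SVP in the gas phase that comes to -18.9 kcal/mol. A further figure is a reaction energy in electronic energy between the separate, relaxed molecules of the two sides at ωB97M-V/def2-TZVP//B3LYP-D3(BJ)/def2-SVP in the gas phase that comes to -20.1 kcal/mol. As for the overall change, the blind forecast of -14.0 kcal/mol for the reaction energy in electronic energy between the separate, relaxed molecules of the two sides at ωB97M-V/def2-TZVP//B3LYP-D3(BJ)/def2-SVP in the gas phase lies 6.1 kcal/mol over the calculated value.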